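A: Start with the left-hand structure, `FC(F)[C:3](=[O:9])[CH2:6][SiH3:4]`. C3 is a carbonyl carbon: O9 is double-bonded to it, a difluoromethyl group is attached to it, and C6 is its third neighbour. C6 is a methylene carbon, and it carries the silyl group, with Si4 at the centre of that group.

B: So the chain of reacting atoms runs Si4, C6, C3, O9, and the two fluorine atoms stand outside it, on the carbon next to C3. What does the other side look like?

A: The whole step is `FC(F)[C:3](=[O:9])[CH2:6][SiH3:4]>>FC(F)[C:3]([O:9][SiH3:4])=[CH2:6]`. On the right, Si4 is bonded to O9, and C6 has become a methylene end, double-bonded to C3.

B: Which bonds change, reading only from the drawing?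

A: Si4-O9 forms and Si4-C6 breaks. C6-C3 rises to a double bond, and C3-O9 drops to a single bond. The difluoromethyl group stays on C3 on both sides.

A: The step drawn here, read from left to right, is a 1,3-shift of a silyl group from carbon to oxygen.

B: Where do the structures for the energies come from?

A: The saddle point and the minima on both sides were optimised at B3LYP-D3(BJ)/def2-SVP in gas phase. Every other level here is a single point on those geometries.

B: Then the open questions are these. How high is the barrier at the geometry's own level? What do the other levels give on the same structures? And how far does each differ from the geometry's own level?

A: Unless something else is named, an energy here is an electronic energy at B3LYP-D3(BJ)/def2-SVP in the gas phase and a barrier is counted from the reactant at its lowest located minimum. The step carries a 35.8 kcal/mol barrier above the reactant at its lowest located minimum, in electronic energy at B3LYP-D3(BJ)/def2-SVP in the gas phase.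

B: And the single points, one at a time?

A: The first of them gives a 33.1 kcal/mol barrier above the reactant at its lowest located minimum, in electronic energy at B3LYP-D3(BJ)/def2-TZVP//B3LYP-D3(BJ)/def2-SVP in the gas phase.

B: The next one?

A: Next comes a 35.9 kcal/mol barrier above the reactant at its lowest located minimum, in electronic energy at M06-2X/6-311+G(d,p)//B3LYP-D3(BJ)/def2-SVP in the gas phase.

B: And the last?

A: That single point yields a 37.4 kcal/mol barrier above the reactant at its lowest located minimum, in electronic energy at ωB97X-D/6-311+G(d,p)//B3LYP-D3(BJ)/def2-SVP in the gas phase.

B: Where does the product stand against the reactant, taking the levels in the same order?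

A: The calculation places the two ends at a -6.6 kcal/mol reaction energy between the reactant and the product, each at its lowest located minimum, in electronic energy at B3LYP-D3(BJ)/def2-SVP in the gas phase. The first single point gives a -10.2 kcal/mol reaction energy between the reactant and the product, each at its lowest located minimum, in electronic energy at B3LYP-D3(BJ)/def2-TZVP//B3LYP-D3(BJ)/def2-SVP in the gas phase. The next brings a -8.7 kcal/mol reaction energy between the reactant and the product, each at its lowest located minimum, in electronic energy at M06-2X/6-311+G(d,p)//B3LYP-D3(BJ)/def2-SVP in the gas phase. The last brings a -4.2 kcal/mol reaction energy between the reactant and the product, each at its lowest located minimum, in electronic energy at ωB97X-D/6-311+G(d,p)//B3LYP-D3(BJ)/def2-SVP in the gas phase.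

B: Now the barriers again, each single point set beside the geometry's own level. How far apart are they?

A: Set against B3LYP-D3(BJ)/def2-SVP, B3LYP-D3(BJ)/def2-TZVP//B3LYP-D3(BJ)/def2-SVP lowers the barrier, counted from the reactant at its lowest located minimum, by 2.7 kcal/mol; both barriers are in electronic energy in the gas phase.

B: The next one?

A: Set against B3LYP-D3(BJ)/def2-SVP, M06-2X/6-311+G(d,p)//B3LYP-D3(BJ)/def2-SVP moves the barrier, counted from the reactant at its lowest located minimum, by 0.1 kcal/mol: the two values count as about the same; both barriers are in electronic energy in the gas phase.

B: And the last?

A: Set against B3LYP-D3(BJ)/def2-SVP, ωB97X-D/6-311+G(d,p)//B3LYP-D3(BJ)/def2-SVP raises the barrier, counted from the reactant at its lowest located minimum, by 1.6 kcal/mol; both barriers are in electronic energy in the gas phase.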